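The first molecule, `[H]/N=[CH:3]/[CH:7](C)[CH:1]=[O:9]`, is a chain of three carbons that matter. C7 sits in the middle and bears a methyl group. On one side of it stands the aldehyde carbon C1 with its oxygen O9, on the other the imine carbon C3 with its nitrogen. The second molecule is methanol, `C[OH:4]`, whose oxygen O4 carries the hydrogen H4.

Which bonds must change to reach `[H]/N=[CH:3]/[CH:1]([OH:9])[CH:7](C)[O:4]C`? In the product C3 is attached to C1, and C7 holds the methoxy oxygen. C7-C3 breaks and C1-C3 forms. C7-O4 forms at the carbon that the imine group has left. O4-H4 breaks and O9-H4 forms. C1-O9 drops to a single bond. The whole labelled change is `[H]/N=[CH:3]/[CH:7](C)[CH:1]=[O:9].C[OH:4]>>[H]/N=[CH:3]/[CH:1]([OH:9])[CH:7](C)[O:4]C`. The reacting atoms form a ring of six atoms at the transition state.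

What would one expect from the structures alone? The forecaster reasoned that the imine group migrates between neighbouring carbons with neither acid nor base to help, so the shift should cost a great deal. It thought that the methyl group on C7 and the carbonyl group at C1 give only weak aid. The forecaster pictured the hydrogen between two oxygens that take part in the same event, so neither of its two bonds should run in front of the other. It reasoned that the reorganisation of the heavy atoms is large, so the saddle point should come late. The forecaster expected the attachment of methanol and the transfer of the hydrogen to trail, and it inferred that the path would run in two stages through its one transition state.

Two conventions come before the numbers. For the energies, what follows is electronic energy at B3LYP-D3(BJ)/def2-SVP in the gas phase wherever nothing else is named, with each barrier counted from the complex of the two partners. For the bonds, bond orders are Wiberg bond orders in the IAO basis.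

Where on the path is the top? In the calculation, the transition state comes at 48% of the stretch of the path in which the bonds change. The things to look at there are the two carbon-carbon distances around C3 and the place of H4 between its oxygens: 48% into the stretch of the path in which the bonds change, the electronic energy at B3LYP-D3(BJ)/def2-SVP in the gas phase stands at 67.7 kcal/mol above the complex of the two partners; C1-C3 is 1.69 Å long (bond order 0.65), C7-O4 is 2.21 Å long (0.23), O9-H4 is 1.54 Å long (0.21), C7-C3 is 2.12 Å long (0.25), O4-H4 is 1.04 Å long (0.66).

How high is that top? The path's own summit corresponds to a barrier of 67.7 kcal/mol in electronic energy above the complex of the two partners at B3LYP-D3(BJ)/def2-SVP in the gas phase. A second energy on the same geometry comes out as a barrier of 70.1 kcal/mol in electronic energy above the complex of the two partners at ωB97M-V/def2-TZVP//B3LYP-D3(BJ)/def2-SVP in the gas phase. On the height, the blind forecast of 48.0 kcal/mol for the barrier in electronic energy above the complex of the two partners at B3LYP-D3(BJ)/def2-SVP in the gas phase lies 19.7 kcal/mol under the calculated value.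

What of the position of the saddle point? The blind forecast that the transition state would be late does not hold: judged by how far the bond changes have come, the transition state is central.

In what sequence do the bonds change? For the carbon skeleton against the incoming methanol, along the path C7-C3 changes before C7-O4, and along the path C7-O4 lags behind C1-C3. The hydrogen is placed against the skeleton as well: along the path C1-C3 changes before O9-H4. Concerning the two bonds of H4 themselves, the blind forecast that the two bonds would change together along the path holds: along the path O9-H4 and O4-H4 change together.

Does this sequence divide the path? The forecast that the path would run in two stages does not hold: along the path the bonds change in one stage.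

What remains to be seen near the product end is the bond from C7 to the methoxy oxygen and the energy still held there: 97% into the stretch of the path in which the bonds change, the electronic energy at B3LYP-D3(BJ)/def2-SVP in the gas phase stands at 21.1 kcal/mol above the complex of the two partners; C1-C3 is 1.54 Å long (bond order 0.96), C7-O4 is 1.65 Å long (0.85), O9-H4 is 0.98 Å long (0.76), C7-C3 is 2.45 Å long (0.02), O4-H4 is 1.69 Å long (0.11).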